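`N#C[C-:5]([N+:9](C1CC1)=[CH2:6])[C:4](C(F)(F)F)=[O:8]`

Notes to self, drawing first. C5 carries the cyano group and the formal minus charge, and it is bonded to both N9 and C4. N9 carries the formal plus charge and a cyclopropyl group, and it has a double bond to the methylene end, C6. C4 holds the trifluoromethyl group and has a double bond to O8. So the carbonyl oxygen and the methylene end both sit in one open chain, with C4, C5 and N9 between them. The whole step as drawn: `N#C[C-:5]([N+:9](C1CC1)=[CH2:6])[C:4](C(F)(F)F)=[O:8]>>N#C[C:5]1=[C:4](C(F)(F)F)[O:8][CH2:6][N:9]1C1CC1`.

Reading across, C6-O8 forms. N9-C6 drops to a single bond, C4-O8 drops to a single bond, and C5-C4 rises to a double bond. The cyano, trifluoromethyl and cyclopropyl groups stay where they were. The product has no formal charges left, and it is a five-membered ring holding one oxygen and one nitrogen.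

As drawn, from left to right, this step is a ring closure of an acyl azomethine ylide to a 4-oxazoline.

Open questions for this saddle point. How high is it? Does that height shift with zero-point energy, with enthalpy, with free energy? What do the treatment of low modes and the standard state do to the figure? And where does the path end?

What follows is electronic energy at ωB97M-V/def2-TZVP on geometries from B3LYP-D3(BJ)/def2-SVP in the gas phase, with each barrier counted from the reactant at its lowest located minimum, wherever nothing else is named. The ring closure has a 9.2 kcal/mol barrier above the reactant at its lowest located minimum, in electronic energy at ωB97M-V/def2-TZVP//B3LYP-D3(BJ)/def2-SVP in the gas phase.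

Now up the ladder of energy kinds, one rung at a time. Zero-point energy is the first term to bring in. The same saddle point has a 9.2 kcal/mol barrier above the reactant at its lowest located minimum, in electronic energy with zero-point energy at ωB97M-V/def2-TZVP//B3LYP-D3(BJ)/def2-SVP in the gas phase. As a shift, the barrier, counted from the reactant at its lowest located minimum, moves by 0.0 kcal/mol when electronic energy with zero-point energy takes the place of electronic energy at B3LYP-D3(BJ)/def2-SVP in the gas phase: the two values count as about the same.

Enthalpy is the next rung. Here the closure has an 8.8 kcal/mol barrier above the reactant at its lowest located minimum, in enthalpy at ωB97M-V/def2-TZVP//B3LYP-D3(BJ)/def2-SVP in the gas phase. As a shift, the barrier, counted from the reactant at its lowest located minimum, moves by 0.4 kcal/mol when enthalpy takes the place of electronic energy at B3LYP-D3(BJ)/def2-SVP in the gas phase: the two values count as about the same.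

Free energy comes next, and the closure shows a 9.6 kcal/mol barrier above the reactant at its lowest located minimum, in free energy (harmonic, 1 atm) at ωB97M-V/def2-TZVP//B3LYP-D3(BJ)/def2-SVP in the gas phase. Put as a shift, the barrier, counted from the reactant at its lowest located minimum, moves by 0.4 kcal/mol when free energy (harmonic, 1 atm) takes the place of electronic energy at B3LYP-D3(BJ)/def2-SVP in the gas phase: the two values count as about the same.

The treatment of low modes after Grimme gives each vibration an entropy between that of a harmonic oscillator and that of a free rotor, the softer the vibration the closer to the rotor, while zero-point energy and enthalpy stay harmonic. With that treatment the closure shows a 9.6 kcal/mol barrier above the reactant at its lowest located minimum, in free energy (low modes after Grimme, 1 atm) at ωB97M-V/def2-TZVP//B3LYP-D3(BJ)/def2-SVP in the gas phase.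

The standard state is the last switch. With harmonic modes, the other standard state gives a 9.6 kcal/mol barrier above the reactant at its lowest located minimum, in free energy (harmonic, 1 M) at ωB97M-V/def2-TZVP//B3LYP-D3(BJ)/def2-SVP in the gas phase. With low modes after Grimme, that standard state gives a 9.6 kcal/mol barrier above the reactant at its lowest located minimum, in free energy (low modes after Grimme, 1 M) at ωB97M-V/def2-TZVP//B3LYP-D3(BJ)/def2-SVP in the gas phase.

That leaves the end of the path, the ring itself. The closure has a reaction energy of -11.9 kcal/mol between the minima at the two ends of the path, in electronic energy at ωB97M-V/def2-TZVP//B3LYP-D3(BJ)/def2-SVP in the gas phase. The step also shows a reaction energy of -6.6 kcal/mol between the minima at the two ends of the path, in electronic energy at B3LYP-D3(BJ)/def2-SVP in the gas phase.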